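`[CH2:4]=[CH2:2].C1CCC([C:6](=[O:10])[O:3][OH:8])C1>>[CH2:4]1[CH2:2][O:8]1.C1CCC([C:6]([OH:10])=[O:3])C1`

`C[CH:2]=[CH2:4].C1CCC([C:6](=[O:10])[O:3][OH:8])C1>>C[C@@H:2]1[CH2:4][O:8]1.C1CCC([C:6]([OH:10])=[O:3])C1`

One class holds both reactions shown: taken from left to right as drawn, either one is an epoxidation of an alkene by a peracid (the Prilezhaev reaction).

The hydrogen member and the methyl member hold the same peracid on the left-hand side. A cyclopentane ring bears C6; C6 has a double bond to O10 and a single bond to O3, O3 is bonded to O8, and O8 carries H8. Beside this molecule each left-hand side holds an alkene with a double bond between C2 and C4. Each right-hand side holds two molecules: an epoxide, whose ring has three atoms, and the carboxylic acid of the cyclopentane ring. The epoxide ring consists of C2, C4 and O8, and the acid carries the former H8 on O10. The new bonds are C4-O8, C2-O8 and H8-O10; the bonds O8-H8 and O8-O3 are gone. C4-C2 drops to a single bond, C6-O10 drops to a single bond, and O3-C6 rises to a double bond. The one changed group sits on C2: a hydrogen atom in the hydrogen member, a methyl group in the methyl member. C2 is itself an atom whose bonds change. The group stands directly on it on both sides, on an alkene carbon at the left and on a ring carbon of the epoxide at the right.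

Which member has the lower, that is the more negative, reaction energy is said only for differences above 1.0 kcal/mol; the reaction energies compared are electronic ones, for the gas phase; reactants and products keep the structures optimised at B3LYP-D3(BJ)/def2-SVP, at whichever level their energy is computed; either member's reaction energy is a difference between the separate, relaxed molecules of the two sides: right-hand side less left-hand side. Taken at B3LYP/def2-SVP, the reaction energy is -46.2 kcal/mol in the hydrogen member's case and -47.8 kcal/mol in the methyl member's: a difference of 1.6 kcal/mol, and the methyl member lies lower. At B3LYP-D3(BJ)/def2-SVP the hydrogen member shows a reaction energy of -45.8 kcal/mol, the methyl member one of -47.6 kcal/mol, so that the methyl member lies 1.8 kcal/mol lower. Run the methyl member's reaction forwards and the hydrogen member's backwards, on paper: the energy of that exchange is the methyl member's reaction energy less the hydrogen member's. On going from B3LYP/def2-SVP to B3LYP-D3(BJ)/def2-SVP the reaction energy of the hydrogen member shifts by +0.4 kcal/mol, the one of the methyl member by +0.2 kcal/mol; the difference was -1.6 kcal/mol and becomes -1.8 kcal/mol: a change of 0.2 kcal/mol. Within the class (570 counted pairs from 412 reactions), the median shift of a reaction energy is 0.1 kcal/mol in size, the median change of a difference 0.1 kcal/mol; eight in ten differences change by 0.2 kcal/mol or less; a lower member can be named at B3LYP/def2-SVP in 315 pairs: at B3LYP-D3(BJ)/def2-SVP the same member is lower in 309, the other in none, and the call is too close in 6; this pair was itself counted. For a pair of the class that was not counted, no correction is applied: the difference at B3LYP/def2-SVP is taken over at B3LYP-D3(BJ)/def2-SVP, and eight times out of ten that misses by 0.2 kcal/mol or less; the lower member stays the lower in 309 of 315 pairs that can be ranked; single reaction energies are shifted no more than differences in this class: 0.1 kcal/mol against 0.1 kcal/mol in the median; whether either level is right in itself, these counts do not say. For this pair the rule is off by 0.2 kcal/mol, a miss within the 0.2 kcal/mol that covers eight pairs in ten; the methyl member stays the lower member, at B3LYP/def2-SVP and at B3LYP-D3(BJ)/def2-SVP.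

How often such an estimate holds was counted on some computed cases of the class; for further cases it may hold less often.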